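`Br[c:5]1[n:6][n:4][cH:10][n:1][n:7]1.CO[C:2]#[CH:9]>>CO[C:2]1=[CH:9][C@:5]2(Br)[N:6]=[N:4][C@H:10]1[N:1]=[N:7]2`

`Br[c:5]1[n:6][n:4][cH:10][n:1][n:7]1.[CH:9]#[CH:2]>>Br[C@@:5]12[N:6]=[N:4][C@@H:10]([N:1]=[N:7]1)[CH:2]=[CH:9]2`

The pair shown is made of two reactions of a single class: each time, from left to right as drawn, a Diels-Alder reaction of an azine with an alkyne.

One group separates the two: on C2 the methoxy member carries a methoxy group, the hydrogen member a hydrogen atom. Everything else in the drawings is shared, labels included, so the rest goes for both at once. Left-hand side: two molecules, an azine and an alkyne. The azine is a six-membered ring running C5, N6, N4, C10, N1, N7, with bromine on C5 and hydrogen on C10; the alkyne has its triple bond between C9 and C2. Right-hand side: one bicyclic molecule. New there are C5-C9 and C10-C2, so C5 and C10 are now linked through C9 and C2 as well as through the two nitrogen bridges. Nothing drawn is cut apart, but the triple bond is gone: C9-C2 is a double bond on the right. In the azine ring, C5-N6, C5-N7, N4-C10 and N1-C10 each drop to a single bond, and N6-N4 and N7-N1 each rise to a double bond. Now the changed group's place: on both sides it is bonded straight to C2, itself an atom whose bonds change. On the right-hand side, C2 is the carbon joined to C10, and C9 the one joined to C5.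

Lower means further towards the negative; at 1.0 kcal/mol or less apart, two reaction energies are too close to call; structures are not part of the comparison: reactants and products are those optimised at B3LYP-D3(BJ)/def2-SVP for both levels; one definition serves both members: right-hand side less left-hand side, taken between the separate, relaxed molecules of the two sides; gas phase and electronic energy are common to the four reaction energies.

The methoxy member has a reaction energy of -48.3 kcal/mol at B3LYP-D3(BJ)/def2-SVP, the hydrogen member one of -41.7 kcal/mol; the two differ by 6.6 kcal/mol, with the methoxy member the lower.

The reaction energies at B3LYP-D3(BJ)/def2-TZVP are -43.9 kcal/mol (the methoxy member) and -37.5 kcal/mol (the hydrogen member): the methoxy member is lower in reaction energy by 6.4 kcal/mol.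

Run the hydrogen member's reaction forwards and the methoxy member's backwards, on paper: the energy of that exchange is the hydrogen member's reaction energy less the methoxy member's.

As the level changes, the methoxy member's reaction energy shifts by +4.4 kcal/mol, the hydrogen member's by +4.2 kcal/mol; with its sign, the difference is +6.6 kcal/mol before and +6.4 kcal/mol after the change, 0.2 kcal/mol apart.

The count for this class covers 100 pairs built from 84 reactions: signs aside, the median is 4.9 kcal/mol for a reaction energy's shift and 0.6 kcal/mol for a difference's change, and 1.0 kcal/mol bounds the change in eight pairs out of ten; 82 pairs can be ranked at B3LYP-D3(BJ)/def2-SVP, and at B3LYP-D3(BJ)/def2-TZVP the ranking is unchanged in 77, reversed in none and lost, as too close, in 5; the pairs counted for the class include this pair.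

For a pair of the class that was not counted, estimate the difference at B3LYP-D3(BJ)/def2-TZVP by the one at B3LYP-D3(BJ)/def2-SVP; eight times out of ten the two lie within 1.0 kcal/mol; of the 82 ranked pairs the ranking survives in 77; a difference changes by 0.6 kcal/mol in the median, a reaction energy on its own shifts by 4.9 kcal/mol: at least twice as much; the accuracy of either level is not what these counts test.

The rule, applied to this pair, misses by 0.2 kcal/mol, within the 1.0 kcal/mol allowed; and the methoxy member keeps the lower reaction energy from B3LYP-D3(BJ)/def2-SVP to B3LYP-D3(BJ)/def2-TZVP.

How often such an estimate holds was counted on some computed cases of the class; for further cases it may hold less often.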